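Which bonds have to be made and which broken in `COC(=O)[c:6]1nc[cH:2][n:5][n:4]1.Br[C:3]#[CH:7]>>COC(=O)[c:6]1nc[cH:2][cH:7][c:3]1Br.[N:5]#[N:4]`? C6-C3 and C2-C7 form, while C6-N4 and N5-C2 break.

The step drawn here, read from left to right, is a Diels-Alder reaction of a triazine or pyridazine with an alkyne in which dinitrogen leaves in the same kinetic step. From the saddle point the path followed at this level leads down to the aromatic ring and dinitrogen and passes the bicyclic adduct's geometry without stopping at a minimum.

What are the two molecules? One is a triazine, a six-membered ring of three carbons and three nitrogens, with a methyl ester group on C6 and one hydrogen on C2. C6 and C2 stand across the ring from each other, linked on one side through the neighbours N4 and N5 and on the other through the third nitrogen and a further ring carbon. The other molecule is bromoacetylene, with a triple bond between C3 and C7; C3 bears the bromine and C7 the hydrogen.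

What is new in the products? A pyridine ring carries C3 and C7 where the triazine had N4 and N5, with the bromine on C3 next to the ester-bearing C6 and a hydrogen on C7. N4 and N5 leave as dinitrogen, joined by a triple bond.

Both barriers are electronic energies in the gas phase, counted from the separated molecules, on geometries from B3LYP-D3(BJ)/def2-SVP.

This step's barrier is 24.1 kcal/mol at M06-2X/def2-TZVP and 23.7 kcal/mol at ωB97M-V/def2-TZVP: it moves by -0.4 kcal/mol. Over 296 steps of the class, computed alike, that change has a median of -0.5 kcal/mol; its middle eight tenths run from -1.0 kcal/mol to -0.1 kcal/mol: this step lies inside that span. At -0.5 kcal/mol the class's median move adds little, so the allowance matters most; the barrier at ωB97M-V/def2-TZVP of a next step computed alike is estimated by its barrier at M06-2X/def2-TZVP with the class's median added, give or take 0.5 kcal/mol: of the steps counted, eight of ten or more bear that out. With no median added, this step's two barriers, 24.1 kcal/mol and 23.7 kcal/mol, are 0.4 kcal/mol apart; once the median is added the distance is 0.1 kcal/mol (the sum: 23.6 kcal/mol): within the allowance. This step belongs to the 296 steps counted.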